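The bonds to be made and broken carry the labels of `CC(C)(C)[S@@:9](=[O:6])[S:3][CH2:1]c1ccccc1F>>CC(C)(C)[S:9][OH:6].Fc1ccccc1[CH:1]=[S:3]`: H1-O6 forms, while H1-C1 and S3-S9 break. As drawn, from left to right, this step is a syn elimination of a thiosulfinate over five centres, giving a thiocarbonyl compound and a sulfenic acid. The reactant `CC(C)(C)[S@@:9](=[O:6])[S:3][CH2:1]c1ccccc1F` is one molecule with a chain of heavy atoms running from O6 through S9 and S3 to C1. S9 is a stereocentre as drawn and carries a tert-butyl group, O6 through a double bond, and S3 through a single bond. S3 has two neighbours, S9 and C1. C1 is a benzylic methylene carbon: it bears H1, another hydrogen, S3 and a benzene ring, and that ring has a fluorine on the carbon next to the one bonded to C1. O6 bears no hydrogen in the reactant, and H1 stands four bonds from it along the chain. At the saddle point the reacting atoms H1, C1, S3, S9 and O6 form a ring of five atoms. The loss of S3-S9 divides the molecule into two products. In the sulfenic acid `CC(C)(C)[S:9][OH:6]`, O6 now bears the former H1, S9-O6 drops to a single bond, and S9 has the tert-butyl group and O6 as its two neighbours. In the thiocarbonyl compound `Fc1ccccc1[CH:1]=[S:3]`, C1-S3 rises to a double bond, C1 bears one hydrogen and the fluorinated ring, and S3 is a terminal atom. Gas phase, electronic energies, barriers from the reactant at its lowest located minimum; the geometries come from B3LYP-D3(BJ)/def2-SVP. This step's barrier is 14.5 kcal/mol at B3LYP/def2-SVP and 15.1 kcal/mol at B3LYP-D3(BJ)/def2-SVP: it moves by +0.6 kcal/mol. In its class 96 steps are computed alike, median move +0.7 kcal/mol; eight of ten of those steps lie between +0.1 kcal/mol and +1.9 kcal/mol: this step lies inside that span. The median move of the class, +0.7 kcal/mol, falls short of the allowance in size, so the allowance weighs more; take the barrier at B3LYP/def2-SVP of a next step computed alike and add the median of its class; the barrier at B3LYP-D3(BJ)/def2-SVP should lie within 1.2 kcal/mol of that: in eight of ten cases or more a counted step stayed within the allowance. If nothing is added, this step's barrier at B3LYP/def2-SVP is 0.6 kcal/mol off the one at B3LYP-D3(BJ)/def2-SVP; with the median added the sum reads 15.2 kcal/mol and misses by 0.1 kcal/mol: within the allowance. This step belongs to the 96 steps counted. Oxidised sulfur needs a larger basis than def2-SVP. B3LYP-D3(BJ)/def2-SVP puts this step's barrier too low: on the same geometries ωB97M-V/def2-TZVP gives 24.8 kcal/mol.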